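On seeing `C[C:6](=[CH2:4])[CH2:8][CH:2](C)[NH:5]C>>C[C:6]([CH3:4])=[CH2:8].C/[N:5]=[CH:2]/C`, the forecaster thought of a retro-ene fragmentation.

The drawing is easy to read. N5 carries a methyl group and the hydrogen H5, and it is joined to C2. C2 carries a methyl group of its own and is joined to C8, a methylene group bonded to C6. C6 bears another methyl group and a double bond to the terminal carbon C4. Nothing in the drawing carries a formal charge. One molecule goes in, and an alkene and an imine come out. To get there, C4-H5 forms, N5-H5 breaks and C2-C8 breaks. C2-N5 gains double-bond character, C6-C8 rises to a double bond, and C4-C6 drops to a single bond. The reacting atoms are H5, N5, C2, C8, C6 and C4, and at the transition state they form a ring of six atoms.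

The forecaster pictured all of this as one motion, with H5 passing across the ring to C4 and C2-C8 parting in the same motion. The forecaster reasoned that the cost would lie in breaking a carbon-carbon bond and a nitrogen-hydrogen bond at once, with the new double bonds only partly formed. The forecaster judged that the nitrogen-hydrogen bond would be strong and that the imine would be only moderately stabilised. The overall step was thought to be close to thermoneutral or mildly uphill. The methyl groups were expected to help a little. The one on C6 should make C4 slightly more nucleophilic, the one on C2 should support the new imine carbon, and the one on N5 should make the nitrogen a somewhat better hydrogen donor. A thermally demanding step was expected even so.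

The forecaster pictured C2-C8 stretched well past its normal length at the transition state. The hydrogen was expected to sit roughly midway between N5 and C4, with N5-H5 clearly elongated and C4-H5 somewhat longer. The forecaster concluded that near-balanced energetics and a hydrogen roughly midway would make the transition state central.

The calculation locates a saddle point with a single imaginary frequency of 1199i cm-1, and the path has a single stage. Take the nitrogen end of the ring to begin with, where the hydrogen has to leave. At that end the optimised structures have N5-H5 at 1.02 Å at the reactant end of the path and N5-H5 at 1.24 Å at the transition state. The forecast of 1.30 Å for N5-H5 is 0.06 Å longer than the calculated value and counts as a hit.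

C2-C8 is the other bond that has to break. Its two computed values are C2-C8 at 1.55 Å at the reactant end of the path and C2-C8 at 2.38 Å at the transition state. The forecast of 2.15 Å for C2-C8 is 0.23 Å shorter than the calculated value.

The hydrogen's new partner is C4, with C4-H5 at 1.47 Å and C4-H5 at 1.10 Å at the product end of the path.

Next come bond orders and charges, and here bond orders are Wiberg bond orders in the IAO basis and charges are IAO charges, at B3LYP-D3(BJ)/def2-SVP. The three bonds that form or break stand at an N5-H5 bond order of 0.52 at the transition state, a C4-H5 bond order of 0.37 and a C2-C8 bond order of 0.31. The other three bonds of the ring show a C2-N5 bond order of 1.48, a C6-C8 bond order of 1.52 and a C4-C6 bond order of 1.34. N5 carries a charge of -0.40 e on N5 at the reactant end of the path and then a charge of -0.28 e on N5 at the transition state. C4, the carbon taking up the hydrogen, carries a charge of -0.32 e on C4 at the reactant end of the path and then a charge of -0.42 e on C4 at the transition state. C8 carries a charge of -0.25 e on C8 at the reactant end of the path and then a charge of -0.36 e on C8 at the transition state.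

Now the motion across the saddle point itself. Here of the stretching of the three forming and breaking bonds in the imaginary mode, C4-H5 makes up 54%. For the bond the hydrogen is leaving, of the stretching of the three forming and breaking bonds in the imaginary mode, N5-H5 makes up 45%. The carbon-carbon bond completes the account: of the stretching of the three forming and breaking bonds in the imaginary mode, C2-C8 makes up 1%.

How far has each bond come on its way? C4-H5 has covered 40% of the way to its product bond order at the transition state, and N5-H5 has covered 44% of the way to its product bond order. C2-C8 has covered 68% of the way to its product bond order. On average the three forming and breaking bonds stand at 50% of their change in bond order. The blind forecast that the transition state would be central holds: this is a central transition state.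

What remains is the price of the step. Energies are given in electronic energy at ωB97M-V/def2-TZVP//B3LYP-D3(BJ)/def2-SVP in the gas phase, unless something else is named, and a barrier is counted from the minimum at the reactant end of the path. For the step from amine to the two fragments, the calculation has a reaction energy of 9.6 kcal/mol in electronic energy between the minima at the two ends of the path at ωB97M-V/def2-TZVP//B3LYP-D3(BJ)/def2-SVP in the gas phase. As for the climb to the saddle point, on the geometries optimised at B3LYP-D3(BJ)/def2-SVP, the saddle point's and those of the minima on both sides, the barrier in electronic energy above the minimum at the reactant end of the path in the gas phase comes to 41.8 kcal/mol at B3LYP-D3(BJ)/def2-SVP, 47.6 kcal/mol at M06-2X/def2-TZVP and 49.3 kcal/mol at ωB97M-V/def2-TZVP. The blind forecast of 42.0 kcal/mol for the barrier in electronic energy above the minimum at the reactant end of the path at ωB97M-V/def2-TZVP//B3LYP-D3(BJ)/def2-SVP in the gas phase lies 7.3 kcal/mol under the calculated value.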